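Let us start with what stands on the board, `CO[C@:7]12C(C)(C)[C@H](OC(C)=O)[C@H:3]([N:4]=[N:9]1)[N:2]=[N:5]2>>CO[C:7]1=[N:9][N:4]=[CH:3][C@@H](OC(C)=O)C1(C)C.[N:2]#[N:5]`, and read off what sits on the reacting atoms. C7 carries a methoxy group, and its carbon neighbour carries two methyl groups. C3 carries one hydrogen, and its carbon neighbour carries the ester group. Two azo bridges link C7 to C3: one runs through N5 and N2, the other through N9 and N4. We see that C7-N5 and N2-C3 break, and that N2 and N5 leave as dinitrogen, `N#N`, while the ring that remains is `COC1=NN=C[C@@H](OC(C)=O)C1(C)C`. The step drawn here, read from left to right, is a retro-Diels-Alder loss of dinitrogen from the bridged adduct of an azine and an alkene or allene.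

From these structures the forecaster reasoned that the new triple bond would make the step strongly exothermic, and that the transition state should lie early. The forecaster expected the methoxy oxygen on C7 to donate into the growing double bond from C7 to N9. It thought that C3 would get no comparable help from its neighbours. The forecaster concluded that C7-N5 should stretch ahead of N2-C3. It pictured one transition state with no intermediate, since the dinitrogen would gain its triple bond only with both bonds gone. It reasoned that the conjugation gained in the remaining ring would lower the barrier.

Before we walk the path, we need two conventions on the board. Unless the sentence names something else, read every energy as electronic energy at B3LYP-D3(BJ)/def2-SVP in the gas phase and every barrier as measured from the minimum at the reactant end of the path. For the bonds, charges are IAO charges and bond orders are Wiberg bond orders in the IAO basis.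

We walk the path with our eyes on C7-N5 and N2-C3: 25% into the stretch of the path in which the bonds change, the electronic energy at B3LYP-D3(BJ)/def2-SVP in the gas phase stands at 6.4 kcal/mol above the minimum at the reactant end of the path; C7-N5 is 1.79 Å long (bond order 0.57), N2-C3 is 1.71 Å long (0.67). Where does the transition state lie? The transition state lies at 26% of the stretch of the path in which the bonds change. The blind forecast that the transition state would be early holds: the two breaking bonds have made 38% of their change in bond order at the transition state, on average: by that measure (under 40% early, over 60% late) it is early; where it lies on the way, in per cent of the stretch, is another measure. For the shape of the whole path, the blind forecast that the path would run in one stage holds: the path runs in one stage.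

How high is the climb? The calculation gives a barrier of 9.4 kcal/mol above the minimum at the reactant end of the path, in electronic energy at ωB97M-V/def2-TZVP//B3LYP-D3(BJ)/def2-SVP in the gas phase. Beside that stands a barrier of 6.3 kcal/mol above the minimum at the reactant end of the path, in electronic energy at B3LYP-D3(BJ)/def2-SVP in the gas phase. The blind forecast of 22.0 kcal/mol for the barrier in electronic energy above the minimum at the reactant end of the path at B3LYP-D3(BJ)/def2-SVP in the gas phase proved 15.7 kcal/mol too high.

On the two breaking bonds, C7-N5 has made half of its change by 31% of the stretch of the path in which the bonds change, and N2-C3 has made half of its change by 36% of that stretch. Their sequence is the next matter: the blind forecast that C7-N5 would change before N2-C3 along the path stays open: the calculation does not settle it.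

We come back to C7-N5 and N2-C3 at one more point: 49% into the stretch of the path in which the bonds change, the electronic energy at B3LYP-D3(BJ)/def2-SVP in the gas phase stands at 2.3 kcal/mol below the minimum at the reactant end of the path; C7-N5 is 2.05 Å long (bond order 0.23), N2-C3 is 1.98 Å long (0.30). The point at 49% of that stretch is not the path's end: its energy stands 41.4 kcal/mol above the minimum at the product end of the path. For the whole step we have a reaction energy of -43.7 kcal/mol between the minima at the two ends of the path, in electronic energy at B3LYP-D3(BJ)/def2-SVP in the gas phase.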